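Notes to self, starting with the groups at the reacting atoms, read off this drawing: `COC(=O)[c:7]1c(=O)o[cH:3][cH:5][cH:8]1.O=[N+]([O-])[CH:2]=[CH2:1]>>COC(=O)[C@:7]12C(=O)O[C@H:3]([CH:5]=[CH:8]1)[CH2:1][C@@H:2]2[N+](=O)[O-]`. As drawn, from left to right, this step is a Diels-Alder reaction of a 2-pyrone with an alkene. On the pyrone, C7 carries the methyl ester group, and its ring neighbours are the lactone carbonyl carbon and C8. C3 is bonded to the ring oxygen, carries one hydrogen and has C5 as its other carbon neighbour. C5 and C8 carry one hydrogen each. Written with localised bonds, this six-membered ring has its double bonds at C7-C8 and C5-C3. On the alkene, C2 carries the nitro group and one hydrogen, and C1 is the methylene end. Two bonds form: C7-C2 joins the ester-bearing carbon to the nitro-bearing carbon, and C3-C1 joins the oxygen-bearing ring carbon to the methylene end. C2-C1, C7-C8 and C5-C3 each drop to a single bond, and C8-C5 rises to a double bond. New in the product is a carbocycle of six carbons, spanned by the lactone link between C7 and C3, giving a bridged bicycle. C7 now bears no hydrogen and has four carbon neighbours, C3 bears C1 beside its oxygen and hydrogen, and C1 is a methylene between C2 and C3.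

Both barriers are electronic energies in the gas phase, counted from the separated molecules, on geometries from B3LYP-D3(BJ)/def2-SVP. This step's barrier is 14.9 kcal/mol at M06-2X/def2-TZVP and 15.2 kcal/mol at ωB97M-V/def2-TZVP: it moves by +0.3 kcal/mol. In its class, 180 steps computed alike, the same change comes to +0.1 kcal/mol in the median and to between -0.3 kcal/mol and +0.4 kcal/mol in eight of ten: this step lies inside that span. A small median move, +0.1 kcal/mol: the allowance is what to mind; for a next step of this class computed alike, add the class's median to its barrier at M06-2X/def2-TZVP and allow 0.4 kcal/mol either way for the barrier at ωB97M-V/def2-TZVP: in the class itself that held for eight of ten or more of the steps. If nothing is added, this step's barrier at M06-2X/def2-TZVP is 0.3 kcal/mol off the one at ωB97M-V/def2-TZVP; the class's median added gives a sum of 15.0 kcal/mol, 0.2 kcal/mol away: within the allowance. This step belongs to the 180 steps counted.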